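`N#Cc1cccc([C:1]2=[CH:8][CH2:3][CH2:7]2)c1>>N#Cc1cccc([C:1]([CH:8]=[CH2:3])=[CH2:7])c1`

`CCC[C:1]1=[CH:8][CH2:3][CH2:7]1>>CCC[C:1]([CH:8]=[CH2:3])=[CH2:7]`

Each of the two reactions drawn here, read from left to right, is an electrocyclic ring opening of a cyclobutene.

The single change between the two structures is the group on C1: the 3-cyanophenyl member carries a benzene ring there, with a cyano group meta to the point of attachment, and the propyl member carries an unbranched chain of three carbons, joined through its end carbon. Each reactant is a four-membered carbon ring with one ring double bond and two ring methylene groups. In the labelled ring, C1 is doubly bonded to C8, C8 is bonded to C3, C3 to C7, and C7 back to C1. In both reactions C3-C7 breaks, and the ring opens at that bond; no new bond forms between separate atoms. In the same step C8-C1 drops to a single bond, C3-C8 rises to a double bond, and C1-C7 rises to a double bond. The changed group therefore stands directly on C1, an atom of two bonds that change, and next to C7, one end of the bond that breaks. Each product is an open-chain diene with methylene ends at C3 and C7, and it keeps its group on C1.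

The geometries come from B3LYP-D3(BJ)/def2-SVP for both levels; a gap is called only where it is larger than 1.0 kcal/mol; the numbers compared are electronic energies in the gas phase; for either member a barrier is the height above the reactant at its lowest located minimum. At B3LYP/def2-SVP the calculation gives 36.2 kcal/mol for the 3-cyanophenyl member and 37.6 kcal/mol for the propyl member: the two lie 1.4 kcal/mol apart, and the 3-cyanophenyl member has the lower barrier. At B3LYP-D3(BJ)/def2-SVP the barrier is 35.4 kcal/mol for the 3-cyanophenyl member and 36.7 kcal/mol for the propyl member; between the two lies a gap of 1.3 kcal/mol, the 3-cyanophenyl member being the lower. The barriers move by -0.8 kcal/mol for the 3-cyanophenyl member and by -0.9 kcal/mol for the propyl member between B3LYP/def2-SVP and B3LYP-D3(BJ)/def2-SVP; the gap, the propyl member's barrier less the 3-cyanophenyl member's, goes from +1.4 kcal/mol to +1.3 kcal/mol: a move of 0.1 kcal/mol. Across 177 counted pairs of 120 reactions in this class, the same change of level moves a barrier by 0.7 kcal/mol in the median and a pair's gap by 0.1 kcal/mol, sizes without sign; eight of ten gaps move by 0.8 kcal/mol or less; the order that is called at B3LYP/def2-SVP, in 113 pairs, stands at B3LYP-D3(BJ)/def2-SVP in 107, is turned round in none and is too close to call in 6; the count takes in this pair too. With a further pair of the class in view, the gap at B3LYP/def2-SVP stands for the gap at B3LYP-D3(BJ)/def2-SVP, give or take 0.8 kcal/mol in eight cases of ten; against a gap's 0.1 kcal/mol, a barrier's own median move is 0.7 kcal/mol: twice as much or more; how true either level is lies outside these numbers. The gap of this pair moves by 0.1 kcal/mol, which lies within the 0.8 kcal/mol that covers eight cases of ten; the order of the two holds, with the 3-cyanophenyl member the lower at B3LYP/def2-SVP as at B3LYP-D3(BJ)/def2-SVP.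

How often such an estimate holds was counted on some computed cases of the class; for further cases it may hold less often.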